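`Clc1ccc(/[CH:8]=[S+:9]/[O-:4])cc1.OC[C:6]#[CH:3]`

The bonds change in a ring of five atoms: C8, S9 and O4 from one reactant, C3 and C6 from the other. The whole reaction is `Clc1ccc(/[CH:8]=[S+:9]/[O-:4])cc1.OC[C:6]#[CH:3]>>OC[C:6]1=[CH:3][C@H:8](c2ccc(Cl)cc2)[S:9][O:4]1`. The reactant that supplies the chain of C8, S9 and O4 is `Clc1ccc(/[CH:8]=[S+:9]/[O-:4])cc1`. Its carbon C8 carries one hydrogen and a para-chlorophenyl group and is doubly bonded to S9. S9 bears the formal positive charge, and O4, the terminal oxygen, bears the formal negative charge. The chlorine stands on the aryl ring carbon opposite the one attached to C8, and no atom of that aryl ring belongs to the five reacting atoms. The other reactant is propargyl alcohol, `OC[C:6]#[CH:3]`. Its triple bond joins C3, the terminal carbon with its hydrogen, to C6, the substituted carbon, which carries a hydroxymethyl group.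

Two new bonds link the reactants: C8-C3 forms between the aryl-bearing carbon and the terminal alkyne carbon, and O4-C6 forms between the oxygen and the substituted alkyne carbon. In the same step, C8-S9 drops to a single bond and C3-C6 drops to a double bond. The product is `OC[C:6]1=[CH:3][C@H:8](c2ccc(Cl)cc2)[S:9][O:4]1`, a neutral five-membered ring in which the atoms run O4, S9, C8, C3, C6 and back to O4. The formal charges on S9 and O4 are gone, and S9 is bonded to O4 and C8. C8 is now a saturated ring carbon bearing its hydrogen and the para-chlorophenyl group, and it is a stereocentre, drawn with one configuration. C3 keeps its hydrogen. C6 keeps the hydroxymethyl group, which stands on the ring as a side chain with its hydroxyl group intact.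

As drawn, this reaction is a 1,3-dipolar cycloaddition of a sulfine (a thiocarbonyl oxide) to an alkyne; a card of that class is counted over 44 such reactions that we have computed ourselves, each with a path that joins its two ends; all of them are computed here along the path that bonds the substituted carbon of the alkyne to the oxygen end of the dipole, and vary in the group trans to the oxygen on the thiocarbonyl S-oxide's hydrogen-bearing carbon and in the group on the triple bond. The level is ωB97M-V/def2-TZVP//B3LYP-D3(BJ)/def2-SVP in the gas phase, the energies are electronic, and a barrier counts from the separated molecules. The card's barriers have a median of 17.9 kcal/mol; eight of ten lie between 15.9 kcal/mol and 20.4 kcal/mol. Tried on its own members, each left out in turn, the median of the others misses the calculated barrier by 1.3 kcal/mol on the mean; 75% of these estimates lie within two kcal/mol. This reaction's own estimate, made without it, is 18.0 kcal/mol. The barrier from the calculation itself is 13.4 kcal/mol. That lies under the lower end of the span of the card's middle eight tenths. At 4.6 kcal/mol too high, the estimate's miss is larger than the card's mean error of 1.3 kcal/mol. At the saddle point, C8-C3: between 2.06 Å and 2.24 Å in eight of ten of the card's reactions, 2.10 Å by the card's estimate, 2.05 Å in the calculation; O4-C6: between 2.13 Å and 2.42 Å in eight of ten of the card's reactions, 2.35 Å by the card's estimate, 2.36 Å in the calculation. By how far its bonds have changed, this is an early transition state.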